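I start where the forecaster started. The forecaster thought of an intramolecular proton shift on seeing the structures. I write the step down to keep it in view: `C[N:9]1[C@H]2C=C[C@@H]1[CH2:8]2>>C[NH+:9]1[C@H]2C=C[C@@H]1[CH-:8]2`.

I read the drawing. H8 sits on C8, a ring carbon joined to both bridgehead carbons. N9 carries the methyl group and is joined to the same two bridgehead carbons. The C8-H8 bond breaks. The N9-H8 bond forms. The reacting atoms close a ring of four atoms. In the product, N9 has a formal positive charge and C8 a formal negative charge, both in one molecule. That is all the drawing tells me.

Now the forecaster's reasoning. The forecaster argued that the skeleton holds C8 and N9 close together. It reasoned that the hydrogen could pass across the small ring with no large reorganization of the skeleton. To the forecaster, that closeness was the only help on offer.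

The forecaster judged that C8 had no neighbouring group able to accept negative charge. It thought the alkene was out of conjugation with C8. It reasoned that the nitrogen lone pair would be spent on binding H8. The forecaster concluded that the charge-separated product should lie very high above the neutral amine.

From there the forecaster inferred that the transition state should look like the product. It expected H8 to be largely bound to N9 already and only weakly attached to C8. So it guessed a carbon-hydrogen distance stretched past a normal bond, and it guessed a nitrogen-hydrogen distance already fairly short. The forecaster held that the barrier would exceed the reaction energy by only a limited margin, because it thought the compact ring would keep the transfer short. It expected the cost of making the carbanion and the separated charges to set the overall height.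

I move to the calculation, geometry first. I need the endpoints as yardsticks. The calculation gives a C8-H8 distance of 1.10 Å at the reactant end of the path. It also gives an N9-H8 distance of 1.04 Å at the product end of the path. At the saddle point the calculation finds 1.17 Å for N9-H8 and 1.62 Å for C8-H8 at the transition state. The saddle point has a single imaginary frequency of 1262i cm-1.

How far have the two bonds gone? One convention before I answer: bond orders are Wiberg bond orders in the IAO basis and charges are IAO charges, at B3LYP-D3(BJ)/def2-SVP. The calculation gives an N9-H8 bond order of 0.56 at the transition state and a C8-H8 bond order of 0.32. As for progress, on average the two forming and breaking bonds stand at 70% of their change in bond order. On the sequence, along the path C8-H8 and N9-H8 change together.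

Where does the charge go? For the carbon the calculation gives -0.22 e on C8 at the reactant end of the path. At the saddle point it gives -0.49 e on C8 at the transition state and -0.15 e on N9.

Now I need energies, and a convention for them: what follows is electronic energy at ωB97M-V/def2-TZVP on geometries from B3LYP-D3(BJ)/def2-SVP in the gas phase wherever nothing else is named, with each barrier counted from the minimum at the reactant end of the path. For the two ends the calculation gives a reaction energy of 61.8 kcal/mol in electronic energy between the minima at the two ends of the path at ωB97M-V/def2-TZVP//B3LYP-D3(BJ)/def2-SVP in the gas phase. For the climb it gives a barrier of 68.0 kcal/mol in electronic energy above the minimum at the reactant end of the path at ωB97M-V/def2-TZVP//B3LYP-D3(BJ)/def2-SVP in the gas phase.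

I go through the guesses one at a time. On the height: the blind forecast of 68.0 kcal/mol for the barrier in electronic energy above the minimum at the reactant end of the path at ωB97M-V/def2-TZVP//B3LYP-D3(BJ)/def2-SVP in the gas phase came out exactly right, which counts as a hit. On the forming bond: the blind forecast of 1.25 Å for N9-H8 at the transition state came out 0.08 Å too long, which counts as a hit. On the breaking bond: the forecast of 1.45 Å for C8-H8 came out 0.17 Å too short. On the position along the path: the blind forecast that the transition state would be late holds: the transition state is late.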